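We start from the reactant side as drawn: a carbon-carbon double bond with an amino group on each carbon and a hydroxyl group on one of them, joined through a methylene group to a carboxylic acid.

`N/[C:9](O)=[C:1](\N)C[C:2](O)=[O:6]>>N[C@:9]1(O)[O:6][C@@:2]2(O)C[C@:1]21N`

On the product side we draw a three-membered carbon ring sharing one edge with a four-membered ring that holds one oxygen. Two bonds form, C2-C1 and C9-O6, and the reacting atoms make a ring of four atoms.

In e, and in the order reactant end of the path, transition state, product end, the labelled atoms bear these IAO charges, at B3LYP-D3(BJ)/def2-SVP: C1 -0.10, -0.02, 0.02; C9 0.33, 0.47, 0.48; O6 -0.47, -0.67, -0.49; C2 0.53, 0.44, 0.40.

O6 is the carbonyl oxygen of the acid group, and in the product it is the ring oxygen between two carbons; in the calculation, at the transition state O6 is more negative than at the reactant end of the path, by 0.20 e, and than at the product end, by 0.18 e.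

C9 is the alkene carbon that carries both the hydroxyl group and an amino group, and among the labelled atoms C9 has become more positive by 0.14 e on the way to the transition state, more than any other.

Bond by bond, the Wiberg order (IAO basis, at B3LYP-D3(BJ)/def2-SVP) at the reactant end of the path, the transition state, the product end: C2-C1 0.04, 0.82, 0.89; C9-O6 0.00, 0.34, 0.79; C9-C1 1.56, 0.94, 0.90; C2-O6 1.69, 1.09, 0.94.

C2-C1 joins the acid carbon to the amino-bearing alkene carbon across the methylene group, closing the three-membered ring, while C9-O6 closes the four-membered ring; the computed orders show that of the bonds that form or break, C2-C1, which forms, has come furthest at the transition state, 92% of its change in bond order, and C9-O6, which forms, least, 42%.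

The transition state has a single imaginary frequency of 312i cm-1; of the stretching of the two forming bonds in that mode C9-O6 makes up the largest share, 97%.

Reactant end of the path, transition state, product end: in that order, the sum of the Wiberg orders of the changing bonds that end at one atom: O6 (C9-O6 and C2-O6): 1.69, 1.43, 1.73, the transition state's the lowest of the three; C9 (C9-O6 and C9-C1): 1.56, 1.28, 1.69, the transition state's the lowest of the three.

Where a labelled atom with two or more changing bonds is more negative at the transition state than at either end of the path, the sum of these bonds' orders is lowest at the transition state, by 0.10 or more against both ends, in 95 of every 100 such atoms in the steps computed for this set as this one was, neither lowest nor highest by that much in 5, and highest in 0; O6 belongs to the 95 with the lowest sum at the transition state.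

For this ring closure at C9 and C2 the calculation gives a 56.7 kcal/mol barrier in electronic energy above the minimum at the reactant end of the path at ωB97M-V/def2-TZVP//B3LYP-D3(BJ)/def2-SVP in the gas phase.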